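How far along its path does the saddle point of this step lie, and does the step go with the others of its class?

Let us begin at the reactant end of the path, before any bond has started to change, and take the structures slowly. The whole step as drawn, with labels on the reacting atoms, is `CC(=O)c1ccc([C:9]#[N+:6][CH-:4][C:3](C)=[CH2:5])cc1>>CC(=O)c1ccc([C:9]2=[N:6][CH:4]=[C:3](C)[CH2:5]2)cc1`. As drawn, from left to right, this step is a 1,5-electrocyclisation of a C-vinyl nitrile ylide.

Read the reactant along its chain. C5 is a methylene end, carrying two hydrogens and joined by a double bond to C3. C3 carries a methyl group and is joined by a single bond to C4. C4 carries one hydrogen and the formal negative charge. It is joined to N6, which carries the formal positive charge. N6 is joined by a triple bond to C9. C9 carries a benzene ring, and that ring has an acetyl group para to C9. So the five labelled atoms make an open chain, with C5 at one end and C9 at the other, and four bonds lie between those two ends.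

Now look at the product. C5 and C9 are bonded there, so the chain has closed to a ring of five atoms: C9, N6, C4, C3 and C5. As drawn, one new bond forms, C9-C5, and no bond breaks. The drawn bonds of the chain change around it. C9-N6 drops to a double bond. C3-C5 drops to a single bond. C4-C3 rises to a double bond. C4-N6 is drawn as a single bond in both structures. Both formal charges are gone from the product, which is drawn neutral at every atom.

What does the step bear at its reacting atoms? The benzene ring stands directly on C9, one end of the new bond, and it stays there in the product. The other end, C5, bears hydrogens alone and keeps both of them. The methyl group stands on C3, right next to C5, and it stays there too. C4 keeps its one hydrogen, and N6 bears no group at all beyond its two chain neighbours. The acetyl group is drawn alike on both sides of the arrow.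

How far a bond has come means the share that it has made of its change in Wiberg bond order between the path's two ends; energies are electronic, at B3LYP-D3(BJ)/def2-SVP, in the gas phase, counted from the minimum at the reactant end of the path. The step has a barrier of 11.1 kcal/mol and a reaction energy of -44.6 kcal/mol. The saddle point has C9-C5 at 2.45 Å (bond order 0.31). The forming bond has come 25% of its way at the saddle point; the 73 steps of its class computed alike show a median of 25%, eight of ten between 24% and 25%: this step lies at the upper edge of that span, within a point of its end. Up to a reaction energy of -42.9 kcal/mol, their median, these steps make up the more downhill half, with saddle points at a median of 24%; the other half at 25%: within a point of each other: in this class the two halves do not part; this step is of the more downhill half. Three classes computed alike, in the order of their median reaction energies, each with that median and with the median of how far the bonds have come at its saddle points: this step's class, 73 steps: -42.9 kcal/mol, 25%; a Chapman rearrangement, 144 steps: -18.8 kcal/mol, 46%; a loss of dinitrogen from a 2,5-disubstituted tetrazole to a nitrile imine, 328 steps: +20.2 kcal/mol, 68%. In this step's class the bonds have come within one point of the class's median in eight of ten or more of the steps: so much to allow for on a next step of the class. On the same geometries the more reliable ωB97M-V/def2-TZVP gives this step a reaction energy of -52.2 kcal/mol. At ωB97M-V/def2-TZVP the median reaction energy for this step's class would be about -51 kcal/mol in place of -42.9 kcal/mol.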